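`CO/[CH:1]=[CH:5]/[CH:3]=[CH2:2].C/[CH:9]=[CH:4]/[N+](=O)[O-]`

Student: When someone quotes "the barrier" of this cycloaddition, which number do they mean?

Tutor: Start with the ring of six atoms in which the bonds change: C1, C5, C3, C2, C4 and C9. The diene `CO/[CH:1]=[CH:5]/[CH:3]=[CH2:2]` brings C1, C5, C3 and C2, and C1 carries the methoxy group. The nitroalkene `C/[CH:9]=[CH:4]/[N+](=O)[O-]` brings C4, which carries the nitro group, and C9, which carries the methyl group. Two bonds form: C2-C4 closes, and C1-C9 closes as well. C3-C5 rises to a double bond. C2-C3 drops to a single bond, C5-C1 drops to a single bond, and C4-C9 drops to a single bond. The product is the cyclohexene `CO[C@H]1C=CC[C@H]([N+](=O)[O-])[C@H]1C`, and the transition state is exo.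

There is one saddle point, and still several questions are open. How high does it lie? In which kind of energy? Counted from where?

A convention comes before any value: energies are given in electronic energy at ωB97M-V/def2-TZVP//B3LYP-D3(BJ)/def2-SVP in the gas phase, unless something else is named, and a barrier is counted from the separated molecules. Under that convention the computed saddle point has a barrier in electronic energy above the separated molecules at ωB97M-V/def2-TZVP//B3LYP-D3(BJ)/def2-SVP in the gas phase that comes to 17.7 kcal/mol.

Now we go through the kinds of energy in turn. Zero-point energy is the vibrational energy that a molecule keeps even in its lowest vibrational state. With it included, the calculation finds a barrier in electronic energy with zero-point energy above the separated molecules at ωB97M-V/def2-TZVP//B3LYP-D3(BJ)/def2-SVP in the gas phase that comes to 19.4 kcal/mol. In enthalpy the same saddle point shows a barrier in enthalpy above the separated molecules at ωB97M-V/def2-TZVP//B3LYP-D3(BJ)/def2-SVP in the gas phase that comes to 18.6 kcal/mol. The free energy comes next, and here the result is a barrier in free energy (harmonic, 1 atm) above the separated molecules at ωB97M-V/def2-TZVP//B3LYP-D3(BJ)/def2-SVP in the gas phase that comes to 32.9 kcal/mol. What does the treatment of the low modes do? It leads to a barrier in free energy (low modes after Grimme, 1 atm) above the separated molecules at ωB97M-V/def2-TZVP//B3LYP-D3(BJ)/def2-SVP in the gas phase that comes to 33.5 kcal/mol. And the standard state? With the harmonic treatment again, one obtains a barrier in free energy (harmonic, 1 M) above the separated molecules at ωB97M-V/def2-TZVP//B3LYP-D3(BJ)/def2-SVP in the gas phase that comes to 31.0 kcal/mol.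

The remaining question is the starting point of the count. What does the barrier come to when the two molecules are already held side by side at the start? For that starting point the step has a barrier in electronic energy above the complex of the two partners at ωB97M-V/def2-TZVP//B3LYP-D3(BJ)/def2-SVP in the gas phase that comes to 20.1 kcal/mol. In free energy the same starting point gives a barrier in free energy (harmonic, 1 atm) above the complex of the two partners at ωB97M-V/def2-TZVP//B3LYP-D3(BJ)/def2-SVP in the gas phase that comes to 24.7 kcal/mol.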